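Bonds to make and break, read by their labels off `C[C:5]#[N+:3][CH-:4]/[C:7](C)=[N:8]/c1cc(F)cc(F)c1>>C[c:5]1[n:3][cH:4][c:7](C)[n:8]1-c1cc(F)cc(F)c1`.

As drawn, from left to right, this step is a ring closure of a C-imidoyl nitrile ylide to an imidazole.

C5-N8 is the new bond, and the drawing shows no bond lost. The left side is an open chain carrying two formal charges, plus on N3 and minus on C4. Reading along it: C5 carries a methyl group and is triply bonded to N3; N3 is joined to C4, which bears one hydrogen; C4 is joined to C7, which carries the second methyl group; C7 is double bonded to N8; and N8 carries the aryl group, a phenyl ring with fluorine on both meta carbons. C5 and N8 are the two ends of that five-atom stretch, and they are the atoms that meet.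

The right side is a neutral molecule, a five-membered ring with no formal charges. N3 is now a ring nitrogen with two ring neighbours and no substituent. In a Kekulé drawing of the ring, C4-C7 rises to a double bond, C7-N8 drops to a single bond, and C5-N3, triple on the left, is a double bond on the right. At the new bond, C5 brings its methyl group and N8 brings the aryl group, so these two substituents stand on neighbouring ring atoms. C7 with its methyl group is the other ring neighbour of N8, so the aryl-bearing nitrogen lies between the two methyl-bearing carbons.

One set of geometries, optimised at B3LYP-D3(BJ)/def2-SVP, serves both levels; the energies are electronic, in the gas phase; reaction energies are differences between the reactant and the product, each at its lowest located minimum. This step's reaction energy reads -59.4 kcal/mol at M06-2X/def2-TZVP and -61.8 kcal/mol at ωB97M-V/def2-TZVP, a shift of -2.4 kcal/mol. Within the class, over 43 counted steps, the shift has a median of -1.8 kcal/mol, eight of ten from -2.5 kcal/mol to -1.3 kcal/mol; this step is among those counted and lies inside that span. On a further step of the class, its reaction energy at M06-2X/def2-TZVP less 1.8 kcal/mol stands for the one at ωB97M-V/def2-TZVP; the margin is 0.7 kcal/mol, as far as that span reaches from the median; the margin tells how well the one level can stand in for the other in this class, not how accurate either is. This step by the rule: -59.4 kcal/mol less 1.8 kcal/mol comes to -61.2 kcal/mol; the value computed at ωB97M-V/def2-TZVP is -61.8 kcal/mol; the difference, 0.6 kcal/mol, is inside the margin.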